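Student: What has to happen to the bonds in `CS(=O)(=O)[c:3]1cc[c:9]([O:6][CH2:7][CH:4]=[CH2:11])[cH:8][cH:5]1>>CS(=O)(=O)[C:3]1=[CH:5][C@H:8]([CH2:11][CH:4]=[CH2:7])[C:9](=[O:6])C=C1`, and how high is the barrier to it?

Tutor: Start with the two bonds that are made and broken outright: C8-C11 forms and O6-C7 breaks. Now read the left side with those labels in mind. A benzene ring carries a methylsulfonyl group on C3 and, opposite it across the ring, the oxygen O6 on C9. O6 holds a chain of three carbons, C7, C4 and C11, with its double bond between C4 and C11. C8 is the ring carbon next to C9, and C5 lies between C8 and C3. So the chain leaves oxygen and arrives at carbon, and it arrives through its other end: C7 is the end bonded to O6 on the left, and C11 is the end bonded to C8 on the right.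

Six further bonds change their order. In the chain, C4-C11 drops to a single bond and C7-C4 rises to a double bond, so the right side again has an allyl group, now held through C11. At the oxygen, C9-O6 rises to a double bond, so C9 is a ketone carbon. C8-C9 drops to a single bond. C8 holds four neighbours on the right, namely C9, C5, C11 and its hydrogen, so the benzene ring is gone. In the rest of the ring, C8-C5 drops to a single bond and C5-C3 rises to a double bond, so the carbon bearing the sulfonyl group ends in a ring double bond, and the two unlabelled ring carbons hold the other one. At the saddle point C8, C9, O6, C7, C4 and C11 form a ring of six atoms in a boat shape, and C8-C5 and C5-C3 lie outside that ring.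

No structure was relaxed in a solvent: each number there rests on single points at the gas-phase geometries and is set against the gas phase; energies are electronic, at B3LYP-D3(BJ)/def2-SVP, the barrier counted from the minimum at the reactant end of the path; 0.5 kcal/mol or less counts as about the same. The calculation finds a barrier of 37.6 kcal/mol in the gas phase for this step. In the conductor-like model acetonitrile lowers the barrier by 1.9 kcal/mol and toluene lowers it by 1.1 kcal/mol. In SMD acetonitrile lowers the barrier by 1.5 kcal/mol and toluene lowers it by 0.8 kcal/mol. Which of the two continuum models is used, the conductor-like one or SMD, moves the barrier by no more than 0.5 kcal/mol for either solvent. The charges are IAO charges. The labelled atoms, as drawn, are C3, C5, C8 and C9 of the ring, O6 on C9, and C7, C4 and C11 of the chain, and the bonds that change at them are C8-C11, O6-C7, C9-O6, C7-C4, C8-C9, C4-C11, C8-C5 and C5-C3. At the transition state the labelled atoms bear 0.20 e more charge, signs aside, than at the reactant end of the path. Of every 100 steps computed alike whose labelled atoms bear over 0.10 e more charge, signs aside, at the transition state, acetonitrile in the conductor-like model lowers the barrier in 62, leaves it about the same in 21 and raises it in 17: this step is one of the 62 with the lower barrier; in SMD acetonitrile lowers this step's barrier.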